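Start with the groups you can read off the reaction as drawn, `C[C@@H:6]1[O:1][C:2](=O)[CH2:8][CH:9]=[C:4]1c1ccc(Cl)cc1>>C/[CH:6]=[C:4](/c1ccc(Cl)cc1)[CH:9]=[CH2:8].O=[C:2]=[O:1]`: C6 carries a methyl group and a hydrogen, C4 carries a para-chlorophenyl group, and C2 carries a carbonyl oxygen. As drawn, from left to right, this step is a retro-hetero-Diels-Alder loss of carbon dioxide from a 3,6-dihydro-2-pyranone to a diene.

What is the reactant, then? You have a six-membered ring made of C6, O1, C2, C8, C9 and C4, a cyclic ester in which O1 links C6 to the carbonyl carbon C2. C8 is a methylene group between that carbonyl carbon and the alkene carbon C9. C9 bears one hydrogen and is double-bonded to C4. C6 is the one stereocentre drawn, and it is bonded to both C4 and O1.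

Which bonds change? Two bonds break: C8-C2 and C6-O1. Both are ring bonds, and they flank O1-C2. That frees C2, O1 and the carbonyl oxygen as one fragment, carbon dioxide, in which O1-C2 rises to a double bond. The four remaining ring atoms stay linked as an open chain, C8, C9, C4, C6. And what happens along that chain? C8-C9 rises to a double bond, C4-C6 rises to a double bond, and C9-C4 drops to a single bond. In the diene, C8 is a methylene end, C6 is an alkene carbon bearing its methyl group and hydrogen, and C4 bears the para-chlorophenyl group.

Electronic energies in the gas phase, barriers from the reactant at its lowest located minimum; both levels on geometries from B3LYP-D3(BJ)/def2-SVP. At B3LYP/def2-SVP this step's barrier is 45.4 kcal/mol, at B3LYP-D3(BJ)/def2-SVP 44.8 kcal/mol: a move by -0.6 kcal/mol. Over 476 steps of the class, computed alike, that change has a median of -1.0 kcal/mol; its middle eight tenths run from -1.7 kcal/mol to -0.1 kcal/mol: this step lies inside that span. Add the class's median to a barrier at B3LYP/def2-SVP: in eight of ten or more of these steps the sum lay within 0.9 kcal/mol of the barrier at B3LYP-D3(BJ)/def2-SVP; on a next step of the class allow for as much. On this step itself 45.4 kcal/mol with the median added gives 44.4 kcal/mol, 0.4 kcal/mol from the 44.8 kcal/mol at B3LYP-D3(BJ)/def2-SVP: within that allowance.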